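Which groups sit on the reacting atoms? Take the ethoxy member as drawn: `CC(=O)[CH:3]=[N+:6]=[N-:9].CCO[C:1]#[CH:4]>>CCO[C:1]1=[CH:4][C@H:3](C(C)=O)[N:6]=[N:9]1`. In the diazo compound `CC(=O)[CH:3]=[N+:6]=[N-:9]`, C3 bears one hydrogen and an acetyl group, and the chain runs on through N6 to N9. In the alkyne `[CH:4]#[C:1]OCC`, C4 bears a hydrogen and C1 bears the ethoxy group.

Which bonds change? Two bonds form in every member: C3-C4 forms and N9-C1 forms. C3, N6, N9, C1 and C4 make up a ring of five atoms at the transition state. C3-N6 drops to a single bond. C4-C1, a triple bond in the alkyne, is a double bond in the product `CCO[C:1]1=[CH:4][C@H:3](C(C)=O)[N:6]=[N:9]1`. The acetyl group stays on C3, now a ring atom.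

What differs from member to member? Only the group on C1, the alkyne carbon that ends up bonded to N9. The diazo compound is the same throughout, and C4 keeps its hydrogen. The ethoxy member and the methoxy member `[CH:4]#[C:1]OC` put an oxygen directly on C1. The isopropyl member `[CH:4]#[C:1]C(C)C`, the methoxymethyl member `[CH:4]#[C:1]COC` and the cyclopropyl member `[CH:4]#[C:1]C1CC1` put a carbon there. In the methoxymethyl member the oxygen stands one carbon away from C1. In the cyclopropyl member the attached carbon belongs to a ring of three atoms.

What would the structures alone lead one to foresee for the barriers? The forecaster reasoned that the acetyl group would make C3 electrophilic, which is probably mistaken, since in a diazo ketone that carbon normally remains the nucleophilic end of the dipole. It reasoned that the filled orbital of the alkyne would push into the empty orbital of the dipole. The forecaster argued that a group raising that filled orbital and building charge on C4 would lower the barrier. The forecaster thought that the ethoxy and methoxy groups would donate most powerfully. It thought that the ethoxy group would be marginally the better donor of the two. The ethoxy member should therefore have the lowest barrier, with the methoxy member next. The cyclopropyl member should come third, through donation from its bent ring bonds. The isopropyl group was expected to donate only weakly and should come fourth. The forecaster reasoned that the oxygen of the methoxymethyl group could only withdraw inductively, and that this alkyne would have the highest barrier.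

How high are the barriers? What follows is electronic energy at ωB97M-V/def2-TZVP on geometries from B3LYP-D3(BJ)/def2-SVP in the gas phase, with each barrier counted from the separated molecules, wherever nothing else is named. The blind forecast that the barriers would rise in the order the ethoxy member, the methoxy member, the cyclopropyl member, the isopropyl member and the methoxymethyl member does not hold: in rising order of the barrier in electronic energy above the separated molecules at ωB97M-V/def2-TZVP//B3LYP-D3(BJ)/def2-SVP in the gas phase: the methoxymethyl member, 16.6 kcal/mol; the methoxy member, 17.8 kcal/mol, and the ethoxy member, 18.0 kcal/mol, and the isopropyl member, 18.0 kcal/mol, and the cyclopropyl member, 18.2 kcal/mol, about the same. The series spans a range of 1.6 kcal/mol between the lowest and the highest value of the barrier in electronic energy above the separated molecules at ωB97M-V/def2-TZVP//B3LYP-D3(BJ)/def2-SVP in the gas phase in the series.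

How much energy does closing the ring set free? Ring closure comes with a reaction energy of -59.4 kcal/mol in electronic energy between the separate, relaxed molecules of the two sides at ωB97M-V/def2-TZVP//B3LYP-D3(BJ)/def2-SVP in the gas phase for the ethoxy member. Beside that stands a reaction energy of -59.6 kcal/mol in electronic energy between the separate, relaxed molecules of the two sides at ωB97M-V/def2-TZVP//B3LYP-D3(BJ)/def2-SVP in the gas phase for the methoxy member. Among the groups attached through carbon, the calculation has a reaction energy of -50.1 kcal/mol in electronic energy between the separate, relaxed molecules of the two sides at ωB97M-V/def2-TZVP//B3LYP-D3(BJ)/def2-SVP in the gas phase for the isopropyl member. Next comes a reaction energy of -50.2 kcal/mol in electronic energy between the separate, relaxed molecules of the two sides at ωB97M-V/def2-TZVP//B3LYP-D3(BJ)/def2-SVP in the gas phase for the methoxymethyl member. There remains a reaction energy of -49.1 kcal/mol in electronic energy between the separate, relaxed molecules of the two sides at ωB97M-V/def2-TZVP//B3LYP-D3(BJ)/def2-SVP in the gas phase for the cyclopropyl member.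

Where along the path does the saddle point stand? The charges are IAO charges and the bond orders are of Wiberg's kind, in the IAO basis, at B3LYP-D3(BJ)/def2-SVP. The transition state is early in all five members. For the new bond between the diazo carbon and the alkyne, in rising order of the length of C3-C4 at the transition state: the methoxymethyl member, 2.19 Å, and the cyclopropyl member, 2.20 Å, and the isopropyl member, 2.21 Å, about the same; the ethoxy member, 2.27 Å, and the methoxy member, 2.28 Å, about the same.

What charges do the two alkyne carbons bear at that point? In rising order of the charge on C4 at the transition state: the ethoxy member, -0.34 e, and the methoxy member, -0.34 e, about the same; the cyclopropyl member, -0.25 e, and the isopropyl member, -0.25 e, and the methoxymethyl member, -0.24 e, about the same. In rising order of the charge on C1 at the transition state: the methoxymethyl member, -0.08 e; the cyclopropyl member, -0.05 e, and the isopropyl member, -0.05 e, about the same; the ethoxy member, 0.12 e, and the methoxy member, 0.12 e, about the same.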